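`c1ccc(O[C:6](/[CH:3]=[CH:5]\[CH:4]=[CH2:9])=[CH2:2])cc1>>c1ccc(O[C:6]2=[CH:3][CH:5]=[CH:4][CH2:9][CH2:2]2)cc1`

`CC(=O)N(C)[C:6](/[CH:3]=[CH:5]\[CH:4]=[CH2:9])=[CH2:2]>>CC(=O)N(C)[C:6]1=[CH:3][CH:5]=[CH:4][CH2:9][CH2:2]1`

Read from left to right, both reactions drawn here are of one class: each is a 6 pi electrocyclic ring closure.

Same in both: an open-chain triene, six carbons in the order C2, C6, C3, C5, C4, C9, with double bonds drawn at C6-C2, C5-C3 and C9-C4. C2 and C9 are the two methylene ends of the chain. Atoms C3, C5 and C4 carry one hydrogen each and nothing else. One sigma bond forms, C9-C2, and it joins the two chain ends; as drawn, no bond breaks outright. C6-C2, C5-C3 and C9-C4 each drop to a single bond. In the same step, C3-C6 rises to a double bond and C4-C5 rises to a double bond.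

Now the one change, and it sits on C6. In the phenoxy member, C6 bears an oxygen that carries a phenyl ring. In the acetyl(methyl)amino member, C6 bears a nitrogen that carries a methyl and an acetyl group. C6 is next to C2, one end of the new bond, and takes no new neighbour itself. Each product has a six-membered carbon ring with two double bonds. There, C9 and C2 are adjacent methylene carbons, and the phenoxy or acetyl(methyl)amino group stays on C6, now a ring carbon doubly bonded to C3.

The energies in both media rest on the geometries optimised in the gas phase; both members' barriers are counted from the reactant at its lowest located minimum; two barriers that lie 1.0 kcal/mol or less apart count as too close to call; all barriers here are electronic energies from one level, B3LYP-D3(BJ)/def2-SVP.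

In the gas phase the barrier is 26.9 kcal/mol for the phenoxy member and 25.3 kcal/mol for the acetyl(methyl)amino member; the acetyl(methyl)amino member's is the lower by 1.6 kcal/mol.

In a conductor-like polarizable continuum model of toluene the calculation gives 26.8 kcal/mol for the phenoxy member and 25.3 kcal/mol for the acetyl(methyl)amino member, a gap of 1.5 kcal/mol with the acetyl(methyl)amino member as the lower.

The phenoxy member's barrier moves by -0.1 kcal/mol from the gas phase to the conductor-like model of toluene, the acetyl(methyl)amino member's by 0.0 kcal/mol; the acetyl(methyl)amino member's barrier less the phenoxy member's makes a gap of -1.6 kcal/mol before the change and of -1.5 kcal/mol after, a move of 0.1 kcal/mol.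

With 108 pairs of 88 reactions of this class counted, 0.1 kcal/mol is the median size of a barrier's move and 0.1 kcal/mol that of a gap's; eight of ten gaps move by 0.3 kcal/mol or less; where the gap is called in the gas phase, in 74 pairs, the order holds in the conductor-like model of toluene in 70, turns in none and is too close to call in 4; this pair is one of those counted.

Should a further pair of this class come up, take the gap in the gas phase as the estimate of the gap in the conductor-like model of toluene, usually to within 0.3 kcal/mol; a barrier by itself moves by 0.1 kcal/mol in the median, no further than a gap (0.1 kcal/mol); these numbers leave aside how near the continuum model comes to the truth.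

For this pair the gap's move is 0.1 kcal/mol: within the 0.3 kcal/mol that covers eight cases of ten; the acetyl(methyl)amino member has the lower barrier in the gas phase and in the conductor-like model of toluene alike: the order holds.

How often such an estimate holds was counted on some computed cases of the class; for further cases it may hold less often.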